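The step as drawn is `C[Si:2](C)(C)[C:3](CC#N)=[O:4]>>C[Si:2](C)(C)[O:4][C:3]CC#N`. As drawn, from left to right, this step is a 1,2-shift of silicon from carbon to oxygen in an acylsilane. In the reactant, Si2 carries three methyl groups and its fourth bond goes to C3. C3 is the carbonyl carbon: it has a double bond to O4, the bond to Si2, and a bond to a methylene carbon. That methylene carbon bears the cyano group, whose carbon stands two bonds from C3. Between the two sides, Si2-O4 forms, Si2-C3 breaks and C3-O4 drops to a single bond. In the product, O4 is bonded to both Si2 and C3. C3 has two bonds, one to O4 and one to the methylene carbon, and no hydrogen: as drawn it is a carbene carbon. Neither side carries a formal charge. Nothing was optimised in a solvent model: the gas-phase geometries are kept, and the energy in such a model is computed on them as they are; barriers are told in electronic energy, at B3LYP-D3(BJ)/def2-SVP; a barrier is counted from the reactant at its lowest located minimum. For this step the calculation gives a barrier of 39.9 kcal/mol in the gas phase and of 40.1 kcal/mol in a conductor-like polarizable continuum model of toluene: a change of +0.2 kcal/mol. Looking at all 105 counted steps of this class, the shifts centre on a median of +0.5 kcal/mol, with eight of ten inside +0.1 kcal/mol to +0.9 kcal/mol; this step, itself counted, lies within that span. Should a further step of the class come up, add 0.5 kcal/mol to its barrier in the gas phase to estimate the one in the conductor-like model of toluene; that estimate has a margin of 0.4 kcal/mol, the farthest that the span runs from its median; the margin tells how well the one medium's barrier can stand in for the other's, nothing on the continuum model's accuracy; at 0.4 kcal/mol the margin is over half of the median's 0.5 kcal/mol: the rule says which way the barrier shifts rather than how far. Carried out on this step, the rule gives 39.9 kcal/mol plus 0.5 kcal/mol, that is 40.4 kcal/mol; the calculation in the conductor-like model of toluene gives 40.1 kcal/mol; the two lie 0.3 kcal/mol apart, inside the margin; without the 0.5 kcal/mol of the rule the gap is 0.2 kcal/mol, the smaller of the two: here the 0.5 kcal/mol takes the estimate further off.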